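`C/C(C1CCC1)=[C:2]1\[CH2:8][C:6](=O)[O:9]1`

C8-C6 and O9-C2 are the bonds that break in `C/C(C1CCC1)=[C:2]1\[CH2:8][C:6](=O)[O:9]1>>CC(C1CCC1)=[C:2]=[CH2:8].O=[C:6]=[O:9]`. As drawn, from left to right, this step is a loss of carbon dioxide from a 4-alkylidene beta-lactone to an allene. The reactant, `C/C(=[C:2]1\[CH2:8][C:6](=O)[O:9]1)C1CCC1`, holds a four-membered lactone ring of one oxygen and three carbons. Its ring bonds are C6-O9, C8-C6, C8-C2 and O9-C2. C6 is the carbonyl carbon, with a second oxygen doubly bonded to it; C8 is a methylene carbon. C2 is doubly bonded to a carbon outside the ring, and that carbon carries a methyl group and a cyclobutyl group. C2 bears no hydrogen, and the carbon outside the ring bears none either. The product side holds two separate molecules. One is the allene `[CH2:8]=[C:2]=C(C)C1CCC1`, with C2 as its central carbon and C8 as a terminal methylene. There C8-C2 rises to a double bond. The other is carbon dioxide, `O=[C:6]=[O:9]`, whose carbon is C6 and whose oxygens are O9 and the former carbonyl oxygen. There C6-O9 rises to a double bond. No bond forms between atoms that were unbonded in the reactant. The comparison is of electronic energies in the gas phase; by reaction energy is meant the difference between the separate, relaxed molecules of the two sides; both levels are run on one set of geometries, from B3LYP-D3(BJ)/def2-SVP. For this step the calculation gives a reaction energy of 0.8 kcal/mol at B3LYP-D3(BJ)/def2-SVP and of -5.1 kcal/mol at B3LYP-D3(BJ)/def2-TZVP; the shift is -5.9 kcal/mol; so the reaction energy changes sign with the level. Among the 60 steps counted for this class, the same change of level shifts the reaction energy by -6.2 kcal/mol in the median, by -7.3 kcal/mol to -5.8 kcal/mol in eight of ten; this step, one of those counted, lies inside that span. With a further step of this class in hand, the reaction energy at B3LYP-D3(BJ)/def2-TZVP is estimated as the one at B3LYP-D3(BJ)/def2-SVP less 6.2 kcal/mol; the margin is 1.1 kcal/mol, that span's farthest reach from its median; the margin tells how well the one level can stand in for the other in this class, not how accurate either is. This step by the rule: 0.8 kcal/mol less 6.2 kcal/mol comes to -5.4 kcal/mol; at B3LYP-D3(BJ)/def2-TZVP the calculation gives -5.1 kcal/mol; the difference, 0.3 kcal/mol, is inside the margin.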